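The tert-butyl member: `CC(C)(C)[CH:5]=[N+:3]=[N-:4].FC(F)[C:6]#[CH:9]>>CC(C)(C)[C@H:5]1[N:3]=[N:4][C:6](C(F)F)=[CH:9]1`. The hydrogen member: `[CH2:5]=[N+:3]=[N-:4].FC(F)[C:6]#[CH:9]>>FC(F)[C:6]1=[CH:9][CH2:5][N:3]=[N:4]1`.

As drawn, from left to right, either reaction is a 1,3-dipolar cycloaddition of a diazo compound to an alkyne.

Same in both: the alkyne and the labels. The alkyne is a terminal one: C6 carries the difluoromethyl group, C9 carries a hydrogen, and C9-C6 is the triple bond. The diazo compound is a chain of three atoms, C5, N3 and N4, with a formal plus charge on N3 and a formal minus charge on N4. In the tert-butyl member and the hydrogen member alike, two bonds form: C5-C9 joins the diazo carbon to the hydrogen-bearing alkyne carbon, and N4-C6 joins the terminal nitrogen to the carbon with the difluoromethyl group. No bond breaks. C5-N3 drops to a single bond, and C9-C6 drops to a double bond. The one change is the group on C5, an atom that takes a new bond: the tert-butyl member has a tert-butyl group and a hydrogen there, the hydrogen member has a second hydrogen. Each product is a neutral five-membered ring of C5, N3, N4, C6 and C9, with a nitrogen-nitrogen double bond and the difluoromethyl group on C6. In the tert-butyl member's product C5 is a stereocentre, drawn as one enantiomer; in the hydrogen member's product C5 is a ring methylene.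

A gap is called only where it is larger than 1.0 kcal/mol; all barriers here are electronic energies from one level, B3LYP-D3(BJ)/def2-SVP; the zero of both barriers is the separated molecules; both media use one set of geometries, optimised in the gas phase.

In the gas phase one finds a barrier of 6.3 kcal/mol for the tert-butyl member and of 9.6 kcal/mol for the hydrogen member; the tert-butyl member's is the lower by 3.3 kcal/mol.

In a conductor-like polarizable continuum model of acetonitrile the barrier is 6.7 kcal/mol for the tert-butyl member and 9.6 kcal/mol for the hydrogen member: the tert-butyl member has the lower barrier, by 2.9 kcal/mol.

Between the gas phase and the conductor-like model of acetonitrile the two barriers move by +0.4 kcal/mol (the tert-butyl member) and 0.0 kcal/mol (the hydrogen member); the gap, the hydrogen member's barrier less the tert-butyl member's, goes from +3.3 kcal/mol to +2.9 kcal/mol: a move of 0.4 kcal/mol.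

With 326 pairs of 312 reactions of this class counted, by size, the median move is 1.5 kcal/mol for a barrier and 0.6 kcal/mol for a gap, and eight gaps of ten move by 1.4 kcal/mol or less; where the gap is called in the gas phase, in 225 pairs, the order holds in the conductor-like model of acetonitrile in 203, turns in 1 and is too close to call in 21; the count takes in this pair too.

As for a further pair of this class, take the gap in the gas phase as the estimate of the gap in the conductor-like model of acetonitrile, usually to within 1.4 kcal/mol; a single barrier is another matter: its median move, 1.5 kcal/mol, is at least twice the gap's, 0.6 kcal/mol; the 1.4 kcal/mol comes from the spread of the gaps' moves and says nothing of the error of the continuum model.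

With 0.4 kcal/mol, the move of this pair's gap lies within the allowance of 1.4 kcal/mol; and the order stands: the lower barrier is the tert-butyl member's in the gas phase and in the conductor-like model of acetonitrile.

How often such an estimate holds was counted on some computed cases of the class; for further cases it may hold less often.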